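`CC1(C)C=Cc2c(ccc3[nH]c4c(cc(C=O)c(OC[CH:8]=[CH2:3])[c:9]4)c23)O1`

In the reactant, ring carbon C9 carries the unpaired electron and stands next to the ring carbon bearing the allyloxy group, whose chain carries the terminal double bond C3-C8; a formyl group sits on the neighbouring ring carbon on the other side of the ether. The step as drawn is `CC1(C)C=Cc2c(ccc3[nH]c4c(cc(C=O)c(OC[CH:8]=[CH2:3])[c:9]4)c23)O1>>CC1(C)C=Cc2c(ccc3[nH]c4c(cc(C=O)c5[c:9]4[CH2:3][CH:8]CO5)c23)O1`. In kind, the step is a six-membered ring closure by an aryl radical onto an allyl group. One new bond forms, C3-C9, and C3-C8 falls to a single bond, which places the unpaired electron on C8 in the product.

The forecaster reasoned that an aryl radical is very reactive and that the step should be strongly exergonic. The forecaster expected an early transition state with a long forming bond and little alkene distortion. The forecaster thought the ring constraint would compress that bond slightly. Attack at the unsubstituted terminal carbon should be easy, but the short tether should make it difficult for the radical orbital to reach the far end of the alkene. The forecaster reasoned that freezing the side-chain rotors would add to the free-energy barrier.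

The reactant has C3-C8 of length 1.32 Å at the reactant end of the path. The saddle point shows C3-C9 measuring 2.29 Å at the transition state and a C3-C8 distance of 1.35 Å at the saddle point. The guess of 2.25 Å for C3-C9 came out 0.04 Å too short. The optimised product has C3-C9 of length 1.51 Å at the end of the path and a C3-C8 distance of 1.48 Å at the product end.

The energies come next: barriers count from the minimum at the start of the path, as gas-phase free energy (Grimme's treatment of low modes, 298 K, 1 atm). Both geometries and energies were taken from OrbMol v2, a neural network potential. Closure of the ring costs a 7.8 kcal/mol barrier. The blind forecast of 9.0 kcal/mol for the barrier was 1.2 kcal/mol too high. The step closes with a -37.8 kcal/mol reaction energy from the first minimum to the last. The path was followed from a single starting conformer. The potential mimics ωB97M-V/def2-TZVPD.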